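`C[C:2](C/[N:3]=[CH:7]/N)=[C:6]=O`

Student: When a paper quotes a barrier for this ring closure, how much of that number belongs to the level it was obtained at?

Tutor: Start with the bonds, and only then turn to the energies. Two bonds form: C7-C6 forms, and C2-N3 forms. No bond breaks outright. Written with its labels, the step is `C[C:2](C/[N:3]=[CH:7]/N)=[C:6]=O>>C[C@:2]12C[N:3]1[C@H:7](N)[C:6]2=O`. In the open-chain reactant `C[C:2](=[C:6]=O)C/[N:3]=[CH:7]/N`, C2 carries a methyl group and is doubly bonded to C6, the carbon that also holds the oxygen. A methylene group links C2 to N3, and N3 is doubly bonded to C7, which bears the amino group. As the two new links are made, C2-C6 drops to a single bond, and C7-N3 drops to a single bond. The product `C[C@:2]12C[N:3]1[C@H:7](N)[C:6]2=O` is bicyclic as drawn: C2, the methylene carbon and N3 make up one ring, while C2, N3, C7 and C6 make up the other, and the carbonyl group stays on C6. At the saddle point the reacting atoms form a ring of four atoms.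

Now to your question. The saddle point and the minima on either side of it were each optimised once; every other level was then applied to those same structures as single points. What does each change of level do to the barrier? How high is the barrier at each level? And what does the reaction energy come to at each?

A convention is needed before any energy appears: the level is B3LYP-D3(BJ)/def2-SVP in the gas phase and the energies are given in electronic energy, unless something else is named; a barrier is counted from the minimum at the reactant end of the path.

Take the shifts one level after another. For the next level in the series, set against B3LYP-D3(BJ)/def2-SVP, M06-2X/def2-TZVP//B3LYP-D3(BJ)/def2-SVP raises the barrier, counted from the minimum at the reactant end of the path, by 3.5 kcal/mol, both in electronic energy in the gas phase. For the remaining one, set against B3LYP-D3(BJ)/def2-SVP, ωB97M-V/def2-TZVP//B3LYP-D3(BJ)/def2-SVP raises the barrier, counted from the minimum at the reactant end of the path, by 1.3 kcal/mol, both in electronic energy in the gas phase.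

Then the barriers themselves, in the same sequence of levels: with the saddle point and the minima on both sides kept as optimised at B3LYP-D3(BJ)/def2-SVP, the barrier in electronic energy above the minimum at the reactant end of the path in the gas phase comes to 43.7 kcal/mol at B3LYP-D3(BJ)/def2-SVP, 47.2 kcal/mol at M06-2X/def2-TZVP and 45.0 kcal/mol at ωB97M-V/def2-TZVP.

The reaction energies deserve a paragraph of their own. At the geometry's own level, the calculation finds a 24.1 kcal/mol reaction energy in electronic energy between the minima at the two ends of the path at B3LYP-D3(BJ)/def2-SVP in the gas phase. The single points on the same structures yield an 18.7 kcal/mol reaction energy in electronic energy between the minima at the two ends of the path at M06-2X/def2-TZVP//B3LYP-D3(BJ)/def2-SVP in the gas phase. The series closes with an 18.1 kcal/mol reaction energy in electronic energy between the minima at the two ends of the path at ωB97M-V/def2-TZVP//B3LYP-D3(BJ)/def2-SVP in the gas phase.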